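The bonds to make and break stand in `C1CC1[NH2+:7][BH3-:8].C[N:3]=[CH2:4]>>C1CC1[NH:7][BH2:8].C[NH:3][CH3:4]`: H7-N3 and H8-C4 form, H7-N7 and B8-H8 break. The step drawn here, read from left to right, is a transfer of two hydrogens from an amine borane to an imine. The amine borane `[BH3-:8][NH2+:7]C1CC1` has a formal plus charge on N7 and a formal minus charge on B8. N7 carries a cyclopropyl group, H7 and one further hydrogen, and B8 carries H8 and two further hydrogens. The imine `[CH2:4]=[N:3]C` has a double bond between N3 and C4, with a methyl group on N3 and two hydrogens on C4. H7 passes from nitrogen to nitrogen, H8 passes from boron to carbon, and C4-N3 drops to a single bond. The new amine `C[NH:3][CH3:4]` has two methyl groups on N3, C4 being one of them, and `[BH2:8][NH:7]C1CC1` carries no formal charges, with one hydrogen on N7 and two on B8. Gas phase, electronic energies, barriers from the separated molecules; the geometries come from B3LYP-D3(BJ)/def2-SVP. This step's barrier is 10.4 kcal/mol at B3LYP/def2-SVP and 4.5 kcal/mol at B3LYP-D3(BJ)/def2-SVP: it moves by -5.9 kcal/mol. In its class 122 steps are computed alike, median move -7.3 kcal/mol; the middle eight tenths reach from -8.3 kcal/mol to -5.9 kcal/mol: this step lies at the upper edge of that span. The barrier at B3LYP-D3(BJ)/def2-SVP of a next step computed alike is estimated by its barrier at B3LYP/def2-SVP with the class's median added, give or take 1.4 kcal/mol: in eight of ten cases or more a counted step stayed within the allowance. Before anything is added, this step's two barriers stand 5.9 kcal/mol apart; after the median is added the sum, 3.1 kcal/mol, stands 1.4 kcal/mol away, within the allowance. This step is itself among the 122 steps counted. On the same geometries the more reliable ωB97M-V/def2-TZVP gives this step a barrier of 12.5 kcal/mol.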